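The methyl member: `C[CH:8]=[C:3]=O.C1CC([CH:1]=[O:4])C1>>C[C@@H:8]1[C:3](=O)[O:4][C@@H:1]1C1CCC1`. The fluoro member: `O=[C:3]=[CH:8]F.C1CC([CH:1]=[O:4])C1>>O=[C:3]1[C@H:8](F)[C@H:1](C2CCC2)[O:4]1`. One class holds both reactions shown: taken from left to right as drawn, either one is a [2+2] cycloaddition of a ketene with a carbonyl compound to a beta-lactone.

The same aldehyde stands on the left-hand side of both reactions: a cyclobutane ring carrying a formyl group, whose carbon is C1 and whose oxygen is O4. Its partner on that side is a ketene in the methyl member and in the fluoro member: C8 is double-bonded to C3, and C3 is double-bonded to an oxygen. On the right-hand side of each reaction stands one molecule, a beta-lactone. That is a four-membered ring with one oxygen in it, and it carries a carbonyl group and a cyclobutane ring. Read round the lactone ring as drawn, the atoms are C3, C8, C1 and O4; C3 holds the carbonyl oxygen and C1 holds the cyclobutane ring. Two bonds form, the same two in both members: C8-C1 and C3-O4. No pair of atoms comes apart: C8-C3 drops to a single bond, and C1-O4 drops to a single bond. The one group that is changed sits on C8, an atom whose bonds change: a methyl group in the methyl member, a fluorine atom in the fluoro member. It stands on C8 at the end of the ketene on the left-hand side, and on C8 as a ring substituent next to C3 and C1 on the right-hand side.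

Right-hand side less left-hand side, taken between the separate, relaxed molecules of the two sides: that is either member's reaction energy; a difference of 1.0 kcal/mol or less is too close to call; above that, the lower reaction energy is the more negative or less positive one; the reaction energies compared are electronic ones, for the gas phase; at neither level is a structure relaxed again: reactants and products stand as optimised at B3LYP-D3(BJ)/def2-SVP. For the reaction energy at M06-2X/def2-TZVP the calculation returns -33.4 kcal/mol for the methyl member and -45.4 kcal/mol for the fluoro member, so that the fluoro member lies 12.0 kcal/mol lower. The reaction energies at ωB97M-V/def2-TZVP are -35.0 kcal/mol (the methyl member) and -46.5 kcal/mol (the fluoro member): the fluoro member is lower in reaction energy by 11.5 kcal/mol. On paper, the fluoro member's reaction forwards and the methyl member's backwards add up to an exchange, whose energy is the fluoro member's reaction energy less the methyl member's. The methyl member's reaction energy shifts by -1.6 kcal/mol between M06-2X/def2-TZVP and ωB97M-V/def2-TZVP; the fluoro member's shifts by -1.1 kcal/mol; the difference reads -12.0 kcal/mol at M06-2X/def2-TZVP and -11.5 kcal/mol at ωB97M-V/def2-TZVP and so changes by 0.5 kcal/mol. For 461 pairs from 357 reactions of the class, 0.3 kcal/mol is the median size of a difference's change, 1.6 kcal/mol that of a reaction energy's shift; in eight pairs out of ten the change is 0.5 kcal/mol or less; 388 pairs can be ranked at M06-2X/def2-TZVP, and at ωB97M-V/def2-TZVP the ranking is unchanged in 384, reversed in none and lost, as too close, in 4; this pair was itself counted. Given a further pair from this class, estimate the difference at ωB97M-V/def2-TZVP by the one at M06-2X/def2-TZVP; eight times out of ten the two lie within 0.5 kcal/mol; the lower member stays the lower in 384 of 388 pairs that can be ranked; single reaction energies are shifted at least twice as much, 1.6 kcal/mol against 0.3 kcal/mol in the median; the 0.5 kcal/mol reflects how the differences scatter, not how accurate either level is. This pair: a change of 0.5 kcal/mol in the difference, within the 0.5 kcal/mol that covers eight pairs in ten; and the fluoro member keeps the lower reaction energy from M06-2X/def2-TZVP to ωB97M-V/def2-TZVP.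

How often such an estimate holds was counted on some computed cases of the class; for further cases it may hold less often.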